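Notes to self on one saddle point and the several numbers it carries. Reaction as drawn: `COC(=O)[CH:3]=[N+:8]=[N-:6].C[C:5](C1CC1)=[S:7]>>COC(=O)[C@H:3]1[N:8]=[N:6][C@@:5](C)(C2CC2)[S:7]1`. Start with the neighbours of the reacting atoms. On the left partner, C3 carries the methyl ester group and one hydrogen and is doubly bonded to N8. N8 bears the positive formal charge, and N6, at the end of the chain, bears the negative one. On the right partner, C5 carries a methyl group and a cyclopropyl ring and is doubly bonded to S7. In the product the formal charges are gone. C3-S7 forms and N6-C5 forms, so two new bonds. C3-N8 drops to a single bond and S7-C5 drops to a single bond. C3, N8, N6, C5 and S7 end up in a ring of five atoms, with the ester group still on C3 and both the methyl group and the cyclopropyl ring still on C5.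

As drawn, from left to right, this step is a 1,3-dipolar cycloaddition of a diazo compound to a thiocarbonyl group.

Open questions for this step: how high is the climb, where does the count begin, and how far does the number move when the level changes?

Unless something else is named, an energy here is an electronic energy at ωB97M-V/def2-TZVP on geometries from B3LYP-D3(BJ)/def2-SVP in the gas phase, and a barrier is counted from the separated molecules. On that convention the calculation finds a barrier in electronic energy above the separated molecules at ωB97M-V/def2-TZVP//B3LYP-D3(BJ)/def2-SVP in the gas phase that comes to 11.5 kcal/mol.

Now the starting point. The two partners also form a complex, a minimum at the reactant end of the path and a zero of its own. The same saddle point then carries a barrier in electronic energy above the complex of the two partners at ωB97M-V/def2-TZVP//B3LYP-D3(BJ)/def2-SVP in the gas phase that comes to 16.7 kcal/mol.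

How far apart do the two zeros lie on the level that made the geometries? Counted from the complex of the two partners the barrier in electronic energy at B3LYP-D3(BJ)/def2-SVP in the gas phase is 7.8 kcal/mol higher than counted from the separated molecules. Keep basis-set superposition in mind: with a double-zeta basis, partners that sit close use each other's basis functions, so the complex and the saddle point both come out a few kcal/mol too low relative to the separated molecules.

Next topic: the level of theory. Hold the structures still and change only the energy evaluation. What comes out at each level? Keeping the structures of the saddle point and of the minima on both sides as B3LYP-D3(BJ)/def2-SVP gave them, the barrier in electronic energy above the separated molecules in the gas phase is 6.9 kcal/mol at B3LYP-D3(BJ)/def2-SVP, 9.5 kcal/mol at M06-2X/6-31G(d), 13.3 kcal/mol at M06-2X/def2-TZVP, 15.0 kcal/mol at ωB97X-D/def2-TZVP and 11.5 kcal/mol at ωB97M-V/def2-TZVP.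

Now each one against the level that made the geometries. First, in electronic energy in the gas phase, the change from B3LYP-D3(BJ)/def2-SVP to M06-2X/6-31G(d)//B3LYP-D3(BJ)/def2-SVP raises the barrier, counted from the separated molecules, by 2.6 kcal/mol. Next, in electronic energy in the gas phase, the change from B3LYP-D3(BJ)/def2-SVP to M06-2X/def2-TZVP//B3LYP-D3(BJ)/def2-SVP raises the barrier, counted from the separated molecules, by 6.4 kcal/mol. Then, in electronic energy in the gas phase, the change from B3LYP-D3(BJ)/def2-SVP to ωB97X-D/def2-TZVP//B3LYP-D3(BJ)/def2-SVP raises the barrier, counted from the separated molecules, by 8.1 kcal/mol.

Last question: where does the step lead? The path ends with a reaction energy in electronic energy between the minima at the two ends of the path at B3LYP-D3(BJ)/def2-SVP in the gas phase that comes to -11.7 kcal/mol. The step has a reaction energy in electronic energy between the minima at the two ends of the path at ωB97M-V/def2-TZVP//B3LYP-D3(BJ)/def2-SVP in the gas phase that comes to -19.0 kcal/mol.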